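To the forecaster, the first thought on seeing the structures was that an ethyl group would have to swing from its carbon anchor over to a neighbouring oxygen. The forecaster reasoned that such a shift of a plain alkyl carbon should be costly, since it thought the migrating carbon has nothing of its own to steady a bridged arrangement. The forecaster pictured some help from the hydroxyl group next to the departing oxygen, and it reasoned that the vinyl group would let the new cumulated double bond begin to form. The forecaster concluded that the barrier would lie above what ordinary ring-shaped shifts cost. On geometry, the forecaster argued that the carbon-carbon bond to the ethyl group should be considerably stretched, because it thought that breaking this bond would be the hard part. The forecaster expected the carbon-oxygen bond to be stretched somewhat less, and it reasoned that the hydroxyl group and the growing allene would assist there. The forecaster judged that both old bonds would be about evenly split between made and broken, so it expected a central transition state.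

Now the structures themselves. The reactant is `C=[C:5]([CH2:8]C)[C@@H:9](O)[O:7]N`. In it C5 carries a terminal methylene group, the ethyl group through C8, and C9. C9 in turn carries a hydroxyl group and O7, and O7 bears an amino group. The products are `C=[C:5]=[CH:9]O` and `C[CH2:8][O:7]N`. Setting the two sides next to each other, C8-O7 forms, C8-C5 breaks and C9-O7 breaks. C9-C5, drawn single in the reactant, rises to a double bond in the allene product. The four reacting atoms C8, C5, C9 and O7 make up a ring of four at the saddle point.

The geometry comes next. At the saddle point the calculation gives C8-O7 at 2.05 Å and C8-C5 at 2.32 Å and C9-O7 at 1.99 Å at the transition state. For the bonding behind these distances a convention is needed: bond orders are Wiberg bond orders in the IAO basis and charges are IAO charges, at B3LYP-D3(BJ)/def2-SVP on the data set's geometries. The calculation finds a bond order of 0.43 for C8-O7 at the transition state, and for the two old bonds, the bond order of C8-C5 at the transition state, 0.37, and that of C9-O7, 0.34, are about the same. The bond between the ring carbons shows a bond order of 1.41 for C9-C5 at the transition state. On how much each old bond has changed: C8-C5 has made 63% of its change in bond order, and C9-O7 has made 64% of its change in bond order. For the new bond, C8-O7 has made 44% of its change in bond order. Across the ring, the three forming and breaking bonds have made 57% of their change in bond order on average. The charges in the calculation put O7 with a charge of -0.39 e and C9 with a charge of 0.16 e.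

What does this four-membered arrangement cost? A word on conventions comes before any energy: unless something else is named, an energy here is an electronic energy at B3LYP-D3/TZVP in the gas phase, and a barrier is counted from the reactant as the data set optimised it on its own. The energies are the RGD1 data set's own, at B3LYP-D3/TZVP; the set assigned the saddle point to this reaction with a trained classifier and reports no path followed from it at a DFT level; bond orders and charges are ours, at B3LYP-D3(BJ)/def2-SVP on the data set's geometries. The calculation gives a barrier of 104.2 kcal/mol in electronic energy at B3LYP-D3/TZVP in the gas phase (above the reactant as the data set optimised it on its own). For the balance between the two sides it gives a reaction energy of 43.4 kcal/mol in electronic energy at B3LYP-D3/TZVP in the gas phase (between the molecules of the two sides, each as the data set optimised it on its own). For the back reaction, allenol plus ethoxyamine recombining, the calculation gives a 60.8 kcal/mol reverse barrier in electronic energy at B3LYP-D3/TZVP in the gas phase (above the separate products, each as the data set optimised it on its own).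

That leaves the forecast, item by item. On the height of the barrier: the blind forecast of 62.0 kcal/mol for the barrier in electronic energy at B3LYP-D3/TZVP in the gas phase (above the reactant as the data set optimised it on its own) lies 42.2 kcal/mol under the calculated value. On the bond to the ethyl group: the blind forecast of 2.15 Å for C8-C5 at the transition state is 0.17 Å shorter than the calculated value. On the bond from C9 to the oxygen: the forecast of 1.95 Å for C9-O7 is 0.04 Å shorter than the calculated value and counts as a hit. On the character of the saddle point: the blind forecast that the transition state would be central holds: the transition state is central.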